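The step is drawn as `C[Si](C)(C)/[C:9](=[CH:1]/[C:7](C)=[N:4]/C)[CH3:5]>>C[Si](C)(C)[C:9](/[CH:1]=[C:7](/C)[NH:4]C)=[CH2:5]`. C9 carries the trimethylsilyl group and the methyl carbon C5, and a double bond joins it to C1, which bears one hydrogen. C7, the next atom along the chain, carries a methyl group and is joined by a double bond to N4. N4 has a methyl group of its own and, in the reactant, no hydrogen. H5 starts on C5, one of the three hydrogens there, and ends on N4, which leaves C5 as a methylene end with two hydrogens. The trimethylsilyl group on C9 and the methyl groups on C7 and N4 stay in place in the product.

As drawn, from left to right, this step is a [1,5] sigmatropic shift of hydrogen from a methyl group, cis to the imine carbon and facing the lone pair of nitrogen, to the nitrogen of a 1-azadiene, giving a dienamine.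

The chain C5, C9, C1, C7, N4 has five heavy atoms, with H5 passing between its two ends. H5-C5 breaks and H5-N4 forms. Along the chain, C5-C9 rises to a double bond, C9-C1 drops to a single bond, C1-C7 rises to a double bond and C7-N4 drops to a single bond. The reactant has two double bonds in the chain, and the product has two as well, at other positions.

Two conventions apply from here on. Unless something else is named, an energy here is an electronic energy at B3LYP-D3(BJ)/def2-SVP in the gas phase and a barrier is counted from the minimum at the reactant end of the path. By bond order is meant the Wiberg bond order in the IAO basis.

Where does H5 stand between C5 and N4 on the climb? At 26% of the stretch of the path in which the bonds change, the electronic energy at B3LYP-D3(BJ)/def2-SVP in the gas phase is 15.1 kcal/mol above the minimum at the reactant end of the path, with H5-N4 at 1.63 Å (bond order 0.15), H5-C5 at 1.14 Å (0.77).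

Where does the transition state lie? 44% of the stretch of the path in which the bonds change lies before the transition state.

How high is the barrier there? The climb comes out as a barrier of 23.2 kcal/mol at B3LYP-D3(BJ)/def2-SVP in the gas phase, in electronic energy, above the minimum at the reactant end of the path. Beside it stands a barrier of 27.6 kcal/mol at ωB97M-V/def2-TZVP//B3LYP-D3(BJ)/def2-SVP in the gas phase, in electronic energy, above the minimum at the reactant end of the path.

How far have the bond changes come at the transition state? Judged by how far the bond changes have come at the transition state, 51% on average (under 40% early, over 60% late), the transition state is central; the per cent of the stretch says where it lies on the way, which is another measure. The path runs in one stage.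

What has become of H5-N4 and H5-C5 further along? At 96% of the stretch of the path in which the bonds change, the electronic energy at B3LYP-D3(BJ)/def2-SVP in the gas phase is 7.5 kcal/mol above the minimum at the reactant end of the path, with H5-N4 at 1.02 Å (bond order 0.82), H5-C5 at 1.90 Å (0.06). At 96% of that stretch the path is not yet at its end: the energy there lies 6.6 kcal/mol above the minimum at the product end of the path. The calculation gives a 0.9 kcal/mol reaction energy at B3LYP-D3(BJ)/def2-SVP in the gas phase, in electronic energy, between the minima at the two ends of the path.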